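A: The forecaster saw the drawn structures, the bonds that change, the level and the medium, and no number of the calculation. The step as drawn is `CS(=O)(=O)c1ccc(-c2cnc(C[C@@]3(O)CC[C:9]([O:2][CH2:7][CH:4]=[CH2:6])=[CH:1]C3)nc2-c2ccc(F)cc2)cc1>>CS(=O)(=O)c1ccc(-c2cnc(C[C@@]3(O)CC[C:9](=[O:2])[C@H:1]([CH2:6][CH:4]=[CH2:7])C3)nc2-c2ccc(F)cc2)cc1`. The calculation used OrbMol v2, a neural network potential.

This is a Claisen rearrangement of an allyl enol ether.

B: What can anyone read off those structures?

A: In the reactant O2 links C9 to the allyl carbon C7, and C9 is doubly bonded to C1. C6-C1 forms and C7-O2 breaks. C9-C1 drops to a single bond and O2-C9 rises to a double bond. C4-C7 rises to a double bond and C6-C4 drops to a single bond.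

B: What did the forecaster make of the barrier?

A: The forecaster reasoned that no charged intermediates should appear. It expected one transition state. The forecaster judged that the alkyl substitution at C9 and C1 should ease the step slightly. It also expected attack on a ring carbon to cost something. The forecaster thought the distant pyrimidine, sulfone and aryl groups and the tertiary alcohol would have little direct effect. It expected a barrier close to that of simple allyl vinyl ethers.

B: And the geometry?

A: The forecaster reasoned that the new carbonyl should favour a loose geometry. It expected bond breaking to run ahead of bond making. C7-O2 should then be clearly stretched, and C6-C1 should remain long.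

B: What stands behind the numbers from here on?

A: Numbers mean electronic energy, gas phase, with barriers from the minimum at the reactant end of the path, save where noted.

B: How high is the climb?

A: The calculation finds a 28.9 kcal/mol barrier. Only one starting conformer was followed. The blind forecast of 30.0 kcal/mol for the barrier came out 1.1 kcal/mol too high, which counts as a hit. A fit to DFT on like steps has the saddle point lowered by three tenths of a kcal/mol.

B: And the product side?

A: Next comes a -17.7 kcal/mol reaction energy between the minima at the two ends of the path.

B: How far have the bonds changed at the saddle point?

A: The Wiberg bond orders come from GFN2-xTB. The calculation has C9-C1 with a bond order of 1.44 at the transition state and O2-C9 with a bond order of 1.35. Within the allyl unit it shows C4-C7 with a bond order of 1.37 and C6-C4 with a bond order of 1.54. The two drawn bond changes appear as C7-O2 with a bond order of 0.47 and C6-C1 with a bond order of 0.34.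

B: Now the lengths. What of C7-O2?

A: The optimised structures give C7-O2 at 1.43 Å at the reactant end of the path and C7-O2 at 1.86 Å at the transition state. The forecast of 1.95 Å for C7-O2 came out 0.09 Å too long, which counts as a hit.

B: And C6-C1?

A: The calculation places C6-C1 at 1.54 Å at the product end of the path and C6-C1 at 2.19 Å at the transition state. The forecast of 2.27 Å for C6-C1 came out 0.08 Å too long, which counts as a hit. The potential copies ωB97M-V/def2-TZVPD.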